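In `[CH:2]#[N+:3][NH-:9].c1coc([C:4]#[CH:6])n1>>c1coc(-[c:4]2[nH:9][n:3][cH:2][cH:6]2)n1` the bonds to be made are C2-C6 and N9-C4. As drawn, from left to right, this step is a 1,3-dipolar cycloaddition of a nitrile imine to an alkyne. The nitrile imine `[CH:2]#[N+:3][NH-:9]` is a chain of three atoms, C2, N3 and N9. C2 carries one hydrogen and is joined to N3 by a triple bond; N3 holds a formal positive charge, and N9, which also carries one hydrogen, holds a formal negative charge. The alkyne `[CH:6]#[C:4]c1ncco1` has a triple bond between C4 and C6. Its end carbon, C6, carries one hydrogen, and C4 is bonded to the oxazole ring at the ring carbon that lies between the oxygen and the nitrogen. The triple bonds C2-N3 and C6-C4 both end up as ring bonds of the product, and no bond is drawn as breaking. The product `[cH:2]1[cH:6][c:4](-c2ncco2)[nH:9][n:3]1` is a neutral pyrazole, a new five-membered ring of three carbons and two adjacent nitrogens, where C2 and C6 each bear a hydrogen, N9 bears its hydrogen and C4 bears the oxazole ring. The geometries come from B3LYP-D3(BJ)/def2-SVP; the barriers, electronic energies in the gas phase, count from the separated molecules. This step's barrier reads 7.0 kcal/mol at M06-2X/def2-TZVP and 6.0 kcal/mol at ωB97M-V/def2-TZVP, a move by -1.0 kcal/mol. Over 112 steps of the class, computed alike, that change has a median of -1.5 kcal/mol; its middle eight tenths run from -2.1 kcal/mol to -1.1 kcal/mol: this step lies over the upper end of that span. What carries over to a next step computed alike is the barrier at M06-2X/def2-TZVP plus the class's median, with an allowance of 0.6 kcal/mol, as an estimate of the barrier at ωB97M-V/def2-TZVP: it held in eight of ten or more of these steps. With nothing added this step's barriers at M06-2X/def2-TZVP and at ωB97M-V/def2-TZVP lie 1.0 kcal/mol apart; the class's median added gives a sum of 5.5 kcal/mol, 0.5 kcal/mol away: within the allowance; that allowance is the span's longer side from the median: a step can lie beyond the end nearer the median and within the allowance. The 112 steps counted do not include this step.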